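The forecaster saw two drawn structures, `C=[CH:6][N:1](C)C[C:3](N)=[O:5]` and `C=CO[C@]1(N)CN1C`, the list of bonds that change, and the method to be used. It saw no energy, no distance and no geometry of the saddle point.

What do the drawings alone say? N1 carries a methyl group, a vinyl group through C6, and a methylene group that leads to the amide carbon C3. In the product N1-C3 closes a ring of three atoms made of N1, C3 and the methylene carbon. N1-C6 breaks, and C6-O5 forms, so the vinyl group ends on oxygen. C3-O5 drops to a single bond. With labels the step reads `C=[CH:6][N:1](C)C[C:3](N)=[O:5]>>C=[CH:6][O:5][C@:3]1(N)C[N:1]1C`. The reacting atoms N1, C3, O5 and C6 make a ring of four atoms at the transition state.

How high did the forecaster think the climb would be? The forecaster reasoned that the vinyl shift from nitrogen to oxygen would lack a favourable orbital pathway in a neutral closed-shell molecule. It reasoned that the amide would give up its stabilisation as C3 pyramidalises, and that the conjugation of N1 with the vinyl group would be traded for a weaker one in a vinyl ether. The forecaster pictured C6 as bound weakly to both heteroatoms on the way, and it thought that such an arrangement would be poorly stabilised without a medium. From these penalties it expected a barrier above those of ordinary pericyclic shifts.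

Where did it place the saddle point? The forecaster concluded that the product should lie above the reactant in energy, so that the transition state should be late. It expected the ring-closing bond to be largely made there, and it expected the new bond from oxygen to the vinyl carbon to be still long.

Now the geometry. The optimised saddle point has an N1-C3 distance of 1.52 Å at the transition state, against an N1-C3 distance of 1.44 Å at the product end of the path. On this bond, the blind forecast of 1.75 Å for N1-C3 at the transition state is 0.23 Å longer than the calculated value.

The vinyl carbon comes next. The same structure shows a C6-O5 distance of 1.72 Å and an N1-C6 distance of 1.73 Å. The forecast of 1.95 Å for C6-O5 is 0.23 Å longer than the calculated value.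

How far have the bonds come? A convention is needed here: the bond orders are of Wiberg's kind, in the IAO basis and the charges are IAO charges, at B3LYP-D3(BJ)/def2-SVP. By that count N1-C3 stands at 78% of its change in bond order at the transition state, and C6-O5 stands at 54% of its change in bond order. For the bond that is given up, N1-C6 stands at 47% of its change in bond order. Over all three, the three forming and breaking bonds have made 60% of their change in bond order on average. As to the place of the transition state on the path, the blind forecast that the transition state would be late does not hold: the saddle point is central.

What remains is the energy. The convention is this: unless something else is named, an energy here is an electronic energy at ωB97M-V/def2-TZVP on geometries from B3LYP-D3(BJ)/def2-SVP in the gas phase, and a barrier is counted from the minimum at the reactant end of the path. Between the two ends the calculation finds a 37.8 kcal/mol reaction energy in electronic energy between the minima at the two ends of the path at ωB97M-V/def2-TZVP//B3LYP-D3(BJ)/def2-SVP in the gas phase. The climb comes out as a barrier of 89.9 kcal/mol in electronic energy above the minimum at the reactant end of the path at ωB97M-V/def2-TZVP//B3LYP-D3(BJ)/def2-SVP in the gas phase. Against that number, the blind forecast of 60.0 kcal/mol for the barrier in electronic energy above the minimum at the reactant end of the path at ωB97M-V/def2-TZVP//B3LYP-D3(BJ)/def2-SVP in the gas phase lies 29.9 kcal/mol under the calculated value.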